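Notes to self on the double ring closure of `[H]/[N:8]=[C:4](\N)N/[C:2](N)=[CH:9]/N`.

The ring in which the bonds change has four atoms: C4, C2, C9 and N8. In the reactant only two of its four edges exist. C4-N8 is the imine double bond of the guanidine end, with an amino group on C4 and a hydrogen on N8. C2-C9 is the alkene double bond, with an amino group on each carbon. C4 and C2 are already tied to each other through a bridging nitrogen that bears a hydrogen and sits outside the four-membered ring.

The product is `N[C@:4]12N[C@@:2]1(N)[C@H:9](N)[NH:8]2`. C4-C2 forms. With the bridging nitrogen already in place, this new bond closes a three-membered ring of C4, C2 and that nitrogen. C9-N8 forms as well, and that closes the four-membered ring. The two rings share the C4-C2 edge, so the product is bicyclic. C4-N8 drops to a single bond, and C2-C9 drops to a single bond. N8 keeps its hydrogen throughout, and all three amino groups stay where they were.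

Questions to carry along the path. How high is the barrier? Where in the stretch of bond change does the transition state lie? Do the two new bonds close together or one after the other? And where does the energy stand when the bond changes are done?

Conventions, so I do not have to look them up again: barriers are counted from the minimum at the reactant end of the path; unless something else is named they are given in electronic energy, in the gas phase, at B3LYP-D3(BJ)/def2-SVP. Also, by bond order is meant the Wiberg bond order in the IAO basis, by charge the IAO charge.

Start near the reactant end and look at the two open edges of the four-membered ring, the carbon-carbon gap and the carbon-nitrogen gap. The calculation gives the following there: 25% into the stretch of the path in which the bonds change, the electronic energy at B3LYP-D3(BJ)/def2-SVP in the gas phase stands at 57.0 kcal/mol above the minimum at the reactant end of the path; C4-C2 is 1.83 Å long (bond order 0.29), C9-N8 is 2.40 Å long (0.11).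

Next, the top of the path. For its location the calculation gives that the transition state comes at 48% of the stretch of the path in which the bonds change. For this closure the calculation gives a barrier in electronic energy above the minimum at the reactant end of the path at B3LYP-D3(BJ)/def2-SVP in the gas phase that comes to 66.2 kcal/mol. The single-point check on the same geometries gives a barrier in electronic energy above the minimum at the reactant end of the path at ωB97M-V/def2-TZVP//B3LYP-D3(BJ)/def2-SVP in the gas phase that comes to 64.4 kcal/mol.

Now the sequence question, which of the two new bonds of the ring is closed sooner. According to the calculation, along the path C9-N8 lags behind C4-C2.

Finally the product end of the stretch. The things to look at are again the same two edges of the ring, now both drawn as single bonds, and the energy that the bicyclic skeleton has at that place. By the calculation, 100% into the stretch of the path in which the bonds change, the electronic energy at B3LYP-D3(BJ)/def2-SVP in the gas phase stands at 44.5 kcal/mol above the minimum at the reactant end of the path; C4-C2 is 1.48 Å long (bond order 0.87), C9-N8 is 1.68 Å long (0.84).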